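`c1c(c(C)ccc1N(CC[CH2:7][N:5]1[C@H:9]([CH2:2][N:6]([CH2:4][CH2:1]1)[CH2:8]c1ccc(cc1)F)[CH3:3])C(c1ccc(F)cc1)=O)Cl`

Start with the rings. A benzene ring carrying a chlorine and a methyl group is bonded directly to an amide nitrogen, and the carbonyl of that amide leads to a fluorophenyl ring. The same amide nitrogen also sends out a propyl chain, whose last carbon, C7, is bonded to N5 of a piperazine. At the far side of the piperazine, N6 holds a benzyl group through C8, and that benzyl ring has a fluorine opposite its attachment point.

`c1c(c(C)ccc1N(CC[CH2:7][N:5]1[C@H:9]([CH2:2][N:6]([CH2:4][CH2:1]1)[CH2:8]c1ccc(cc1)F)[CH3:3])C(c1ccc(F)cc1)=O)Cl`

Walk round the saturated ring from N5: C1, C4, N6, C2, C9 and back to N5. Both ring nitrogens are plain amines, and C9 is a stereocentre bearing the methyl carbon C3.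

The step is a piperazine ring passing out of its chair.

The aromatic rings and the amide simply ride along on their tethers, and the folding happens in C1-C4-N6-C2-C9-N5.

OrbMol v2 (a neural network potential) supplied the geometries and energies.

The drawing leaves several matters open. Where do C7, C8 and C3 stand at the start, axial or equatorial? Must a chair with an axial group be the lower of the ring's chairs? What form does the ring reach when it leaves the chair? Do the ring nitrogens keep their shape along the way? What does the step cost in energy, and where does it end?

C8 on N6 is equatorial, C3 on C9 is axial and C7 on N5 is axial in the starting chair. A chair with an axial group need not be the lower of the ring's two chairs. The ring sets out as a chair and finishes as a boat-like form.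

Now look at the nitrogens, taking N6 and then N5. The sum of the three bond angles at N6 goes from about 330° in the chair to 345° in the transition structure and to about 340° in the boat-like form. The angle sum at N5 is about 335° in the chair, 333° at the saddle and about 335° in the boat-like form.

The potential was fitted to ωB97M-V in def2-TZVPD.

That leaves the energies along the path.

The measure is gas-phase electronic energy, from the starting minimum.

On the way to the saddle point, the ring meets a barrier of 8.6 kcal/mol.

The barrier is that of one starting conformer.

The second minimum sits 4.3 kcal/mol above the first. From there the ring faces a return barrier of 4.3 kcal/mol.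

The step ends before the opposite chair, which was not calculated.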